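How far along its path does the saddle point of this ring closure lie, and does this step go with the others of its kind?

Let us start from the drawing: `c1ccc([C:2]#[N+:9][N-:8][C:6](c2ccncc2)=[O:5])cc1>>c1ccc(-[c:2]2[o:5][c:6](-c3ccncc3)[n:8][n:9]2)cc1`. Look at C2 in the reactant. It bears a phenyl group and has one other neighbour, N9, joined to it by a triple bond. N9 carries the formal positive charge, and N8, the next atom along the chain, carries the formal negative charge. Neither nitrogen bears a group of its own, and neither bears a hydrogen. N8 is joined to C6, the carbonyl carbon, and O5 is the carbonyl oxygen. C6 also bears a pyridine ring, attached through the ring carbon opposite the ring nitrogen. The phenyl group therefore stands directly on one of the two atoms that become bonded, and the pyridine ring stands next to the other, on the carbon that holds O5.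

The step drawn here, read from left to right, is a ring closure of an N-acyl nitrile imine to a 1,3,4-oxadiazole.

Now read the step itself. Go along the atoms in sequence: C2, N9, N8, C6, O5. That is an open chain of five atoms, with C2 at one end and O5 at the other. O5 has C6 as its single neighbour. Joining O5 to C2 closes the chain, so C2-O5 is the new bond. It is the one bond that forms, and as drawn none breaks. The other changes are changes of bond order. C6-O5 is a double bond on the left, and in the ring on the right, written with alternating bonds, it drops to a single bond. N8-C6 is a single bond on the left and gains double-bond character in the ring. C2-N9 stands as a triple bond on the left and as a ring bond on the right.

The product is drawn with a five-membered ring of two carbons, two nitrogens and one oxygen. In it, O5 stands between C2 and C6, and the two nitrogens stand side by side. The phenyl group remains on C2 and the pyridine ring remains on C6. The formal charges of the reactant are gone, and the product is drawn with none. Left and right hold the same atoms, with nothing added and nothing lost. What remains is where the saddle point stands between these two structures.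

Energies are electronic, at B3LYP-D3(BJ)/def2-SVP in the gas phase, counted from the minimum at the reactant end of the path; how far a bond has come means the share made of its change in Wiberg bond order between the path's two ends. This step's barrier is 6.7 kcal/mol and its reaction energy -31.6 kcal/mol. The saddle point in numbers: C2-O5 2.30 Å (bond order 0.21). At the saddle point the forming bond has come 16% of its way; its class, 44 steps computed alike, has a median of 16%, with eight of ten from 16% to 17%: this step lies at the lower edge of that span, within a point of its end. These steps split at their median reaction energy, -31.9 kcal/mol: the more downhill half has its saddle points at a median of 16%, the other half at 17%: within a point of each other: in this class the two halves do not part; this step is of the less downhill half. Its class beside two others computed alike, in the order of their median reaction energies; each gives that median and the median of how far the bonds have come at the saddle points: this step's class, 44 steps: -31.9 kcal/mol, 16%; a 1,3-dipolar cycloaddition of a nitrone to an alkene, 397 steps: -20.2 kcal/mol, 39%; a Chugaev elimination, 61 steps: +3.3 kcal/mol, 45%. A next step of this step's class has one point to allow for around the class's median: eight of ten or more of its steps keep within that. On the same geometries the more reliable ωB97M-V/def2-TZVP gives this step a reaction energy of -40.1 kcal/mol. At ωB97M-V/def2-TZVP the median reaction energy for this step's class would be about -41 kcal/mol in place of -31.9 kcal/mol.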